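Student: I have this step in front of me; what is its barrier, and how far does that number depend on the kind of calculation?

Tutor: Start from what is drawn, with the reacting atoms labelled: `O=[N+]([O-])c1ccc(/[CH:8]=[CH:5]\[CH2:9][SiH3:4])cc1>>O=[N+]([O-])c1ccc([C@@H:8]([CH:5]=[CH2:9])[SiH3:4])cc1`. As drawn, from left to right, this step is a 1,3-silyl shift of an allylsilane. In the reactant, C9 is a methylene carbon, and it bears the silyl group through Si4, which carries three hydrogens. C9 is singly bonded to C5. C5 carries one hydrogen and is joined by a double bond to C8. C8 carries one hydrogen and a benzene ring, and that ring has a nitro group para to C8. The double bond is drawn Z, with C9 and the ring on the same side of C5-C8. Now compare the two sides of the arrow. Si4-C9 breaks and Si4-C8 forms, so the silyl group passes from one end of the three-carbon chain to the other. C5-C8 drops to a single bond, and C9-C5 rises to a double bond. Nothing enters or leaves: the product is an isomer of the reactant, and the ring and its nitro group are drawn alike on both sides. What is new in the product is a terminal vinyl group, made of C5 and C9, and a carbon-silicon bond at C8. C8 now bears four different substituents: its hydrogen, the ring, the silyl group and the vinyl group. It is a stereocentre, drawn as one configuration, and the Z double bond of the reactant is gone. Both barriers are electronic energies in the gas phase, counted from the reactant at its lowest located minimum, on geometries from B3LYP-D3(BJ)/def2-SVP. 46.9 kcal/mol at B3LYP-D3(BJ)/def2-SVP, 45.4 kcal/mol at B3LYP-D3(BJ)/def2-TZVP: this step's barrier moves by -1.5 kcal/mol between the two. In its class, 138 steps computed alike, the same change comes to -1.3 kcal/mol in the median and to between -1.6 kcal/mol and -0.9 kcal/mol in eight of ten: this step lies inside that span. Add the class's median to a barrier at B3LYP-D3(BJ)/def2-SVP: in eight of ten or more of these steps the sum lay within 0.4 kcal/mol of the barrier at B3LYP-D3(BJ)/def2-TZVP; on a next step of the class allow for as much. On this step itself 46.9 kcal/mol with the median added gives 45.6 kcal/mol, 0.2 kcal/mol from the 45.4 kcal/mol at B3LYP-D3(BJ)/def2-TZVP: within that allowance; without the median added the miss is 1.5 kcal/mol; this step is one of the 138 steps counted.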